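`CC/[N:6]=[C:4](\C)[N:9](C)[C:8](C)=O`

The bond to make is C8-N6 and the bond to break is C8-N9, and you can read both off this reaction: `CC/[N:6]=[C:4](\C)[N:9](C)[C:8](C)=O>>CC[N:6](/[C:4](C)=[N:9]/C)[C:8](C)=O`. As drawn, from left to right, this step is a 1,3-shift of an acyl group between the two nitrogens of an amidine. So what are you looking at on the left? Take the atoms in turn, along the chain. N6 carries an ethyl group and stands in a double bond to C4. C4 carries a methyl group and has a single bond to N9. N9 has three single bonds: one to C4, one to a methyl group of its own, and one to C8. And what is C8? It is the carbonyl carbon of an acetyl group, with a methyl group on it and a double bond to oxygen. Neither side of the reaction holds a ring, and neither nitrogen carries a hydrogen atom. So the two nitrogens differ in what they bear on the left: N9 has the acetyl group and a methyl group, N6 has an ethyl group and no acyl group at all. What is new on the right? C8-N6 is the new bond, and the acetyl group now stands on N6, which bears that group, the ethyl group and C4, each by a single bond. C4-N6 drops to a single bond. N9-C4 rises to a double bond, and N9 now bears that double bond and its methyl group. What stays put? C4 keeps its methyl group, and C8 keeps its methyl group and its oxygen. Barriers from the reactant at its lowest located minimum, in electronic energy, in the gas phase, on geometries optimised at B3LYP-D3(BJ)/def2-SVP. At B3LYP/def2-SVP this step's barrier is 30.3 kcal/mol, at B3LYP-D3(BJ)/def2-SVP 30.3 kcal/mol: a move by 0.0 kcal/mol. Of its class 30 steps are computed alike: for them that move has a median of +0.1 kcal/mol, and eight of ten lie between -0.8 kcal/mol and +0.7 kcal/mol: this step lies inside that span. A small median move, +0.1 kcal/mol: on a next step of this class computed alike allow for 0.9 kcal/mol around the barrier at B3LYP/def2-SVP with the median added: so near the sum came to the barrier at B3LYP-D3(BJ)/def2-SVP in eight of ten or more of these steps. For this step the sum is 30.4 kcal/mol and the barrier at B3LYP-D3(BJ)/def2-SVP 30.3 kcal/mol: 0.1 kcal/mol apart, within the allowance.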